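I start with what the two paths share. Both begin from the same pair of molecules, and both carry out the same drawn change: `[CH2:9]=[NH+:2][CH2-:3].C[C:8](C1CCCC1)=[CH2:1]>>C[C@@:8]1(C2CCCC2)[CH2:3][NH:2][CH2:9][CH2:1]1`. I read the left side atom by atom.

The dipole `[CH2:9]=[NH+:2][CH2-:3]` is a chain of three heavy atoms. N2 stands in the middle, with one hydrogen and the formal positive charge. C9 is a methylene carbon tied to N2 by a double bond. C3 is a methylene end with the formal negative charge.

The alkene `C[C:8](C1CCCC1)=[CH2:1]` has two different ends. C1 is a bare methylene end. C8 carries a methyl group and a cyclopentyl ring.

Now the bonds. Two bonds form: C9-C1 and C3-C8. Each joins one end of the dipole to one end of the alkene. C9-N2 drops to a single bond. C1-C8 drops to a single bond.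

I walk round the new ring from N2: to C9, to C1, to C8, to C3, and back to N2. That is a ring of five atoms with one nitrogen in it. N2 keeps its hydrogen, and C9, C1 and C3 each keep two hydrogens. C8 ends with four carbon neighbours: the methyl carbon, the cyclopentyl ring, C1 and C3. Both formal charges are gone.

So where is the fork? The bonds are the same on both paths, and the name tells them apart: one path is endo, the other exo. The endo path ends at `C[C@:8]1(C2CCCC2)[CH2:1][CH2:9][NH:2][CH2:3]1` and the exo path at `C[C@@:8]1(C2CCCC2)[CH2:1][CH2:9][NH:2][CH2:3]1`. These two drawings have the same connections and are mirror images, but the hand drawn is arbitrary: each path gives both enantiomers.

Three things are open. At each transition state, which of the two new bonds has come further? How high is each barrier? How do the two reaction energies stand?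

I take the endo path now and follow C9-C1 and C3-C8 into its transition state. How do I gauge progress on a bond? Bond orders are Wiberg bond orders in the IAO basis, at B3LYP-D3(BJ)/def2-SVP. At the endo transition state, C9-C1 and C3-C8 are about equally far along.

Now the exo path, with the same pair of forming bonds. C9-C1 and C3-C8 are about equally far along at the exo transition state. I want distances there too. In the optimised structure, C9-C1 at the exo transition state, 2.49 Å, and C3-C8, 2.48 Å, are about the same.

Where on the way from reactants to product do these saddle points stand? The transition state is early in both paths.

Now I turn to energies. Unless something else is named, barriers are counted from the separated molecules and given in electronic energy, in the gas phase, at ωB97M-V/def2-TZVP//B3LYP-D3(BJ)/def2-SVP. How high is each path? In the calculation, the barrier in electronic energy above the separated molecules at ωB97M-V/def2-TZVP//B3LYP-D3(BJ)/def2-SVP in the gas phase on the endo path, 3.0 kcal/mol, and that on the exo path, 2.3 kcal/mol, are about the same. I write that as one gap: the barrier in electronic energy above the separated molecules at ωB97M-V/def2-TZVP//B3LYP-D3(BJ)/def2-SVP in the gas phase of the exo path and that of the endo path lie 0.7 kcal/mol apart, which counts as about the same.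

Where does that leave the fork? The exo path and the endo path lie too close to name a winner.

Next I set the two saddle points side by side, one question at a time. Do the distances or the progress of the forming bonds part them? The two paths are about the same in the C9-C1 distance, the C3-C8 distance, the mean share of their change in bond order that the two forming bonds have made and the synchronicity, all at the transition state.

I move to the far end of each path, the relaxed ring against the separate molecules. The reaction energy in electronic energy between the separate, relaxed molecules of the two sides at ωB97M-V/def2-TZVP//B3LYP-D3(BJ)/def2-SVP in the gas phase on the endo path, -71.2 kcal/mol, and that on the exo path, -71.0 kcal/mol, are about the same. Enantiomers are equal in energy, so the small gap can only come from the conformers computed.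

One comparison remains for me. The barrier in electronic energy above the separated molecules at B3LYP-D3(BJ)/def2-SVP in the gas phase on the endo path, 0.7 kcal/mol, and that on the exo path, -0.2 kcal/mol, are about the same.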